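Start with the bonds that have to be made and broken, atom label by atom label, and read them off this reaction: `COc1ccc(-[c:3]2[n:4][n:8][cH:10][n:7][n:1]2)cc1.CO[C:6]#[CH:2]>>COc1ccc([C@@:3]23[N:4]=[N:8][C@@H:10]([N:7]=[N:1]2)[CH:2]=[C:6]3OC)cc1`. As drawn, from left to right, this step is a Diels-Alder reaction of an azine with an alkyne.

What are the two molecules on the left? The azine is a six-membered ring of four nitrogens and two carbons, running C3, N4, N8, C10, N7, N1 and back to C3. The alkyne has C6 and C2 joined by a triple bond.

What is new on the right? You get two new bonds: C3-C6 forms, and C10-C2 forms. Which bonds break? None of the drawn links between atoms goes away; everything else that changes in the drawing is a bond order. In the azine ring, C3-N1, C3-N4, N7-C10 and N8-C10 each drop to a single bond, while N1-N7 and N4-N8 each rise to a double bond. C6-C2, a triple bond in the alkyne, is a double bond in the product.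

What sits at the reacting atoms? C3 carries a phenyl ring with a methoxy group para to the point of attachment, and C10 carries a hydrogen. On the alkyne, C6 carries a methoxy group through its oxygen, and C2 carries a hydrogen. C3-C6 joins the two carbons that bear groups, C10-C2 the two that bear hydrogen.

And the product? It is one bicyclic molecule with C3 and C10 as bridgeheads, linked by three bridges of two atoms each: N4-N8, N1-N7 and C6-C2.

The two levels differ in how the energy is computed, not in the structures: the geometries are those of B3LYP-D3(BJ)/def2-SVP; the comparison is of electronic energies in the gas phase; reaction energies are differences between the separate, relaxed molecules of the two sides. The reaction energy of this step is -33.0 kcal/mol at B3LYP/def2-SVP, -41.7 kcal/mol at B3LYP-D3(BJ)/def2-SVP: the reaction energy shifts by -8.7 kcal/mol. For this class (182 counted steps), shifts run from -11.0 kcal/mol to -6.9 kcal/mol in eight cases of ten, with a median of -8.8 kcal/mol; this step is among those counted and lies inside that span. For a further step in this class, take 8.8 kcal/mol off its reaction energy at B3LYP/def2-SVP to estimate the one at B3LYP-D3(BJ)/def2-SVP; 2.2 kcal/mol is the margin, that span's farthest reach from its median; it is the shift's spread that the margin measures: how near either level comes to the true value is another matter. For this step the rule yields -33.0 kcal/mol less 8.8 kcal/mol, that is -41.8 kcal/mol, where B3LYP-D3(BJ)/def2-SVP gives -41.7 kcal/mol, a gap of 0.1 kcal/mol, inside the margin; without the median shift the two values lie 8.7 kcal/mol apart.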